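At the reactant end of the path, before any bond has started to change, the substrate is one open chain, and the whole step is drawn as `C/[CH:7]=[CH:8]/COC/[CH:9]=[CH:4]/[CH:1]=[CH2:5]>>C[C@H:7]1[CH2:5][CH:1]=[CH:4][C@H:9]2COC[C@@H:8]21`. As drawn, from left to right, this step is an intramolecular Diels-Alder reaction. The chain consists of a methyl group, the double bond C7-C8, two methylene groups with an ether oxygen between them, and the conjugated diene of C9, C4, C1 and C5. The two double bonds of this diene are C4-C9 and C5-C1, joined by the single bond C1-C4. C7-C8 and C4-C9 are each drawn with their chain substituents on opposite sides of the double bond. These six carbons are the reacting atoms. Two bonds form: C5-C7 joins the methylene end of the diene to the alkene carbon that bears the methyl group, and C9-C8 joins the opposite end of the diene to the remaining alkene carbon. No bond breaks as drawn. In the same step C1-C4 rises to a double bond, while C5-C1 drops to a single bond, C4-C9 drops to a single bond and C7-C8 drops to a single bond. As for what the reacting atoms carry, C7 bears a methyl group and a hydrogen. C8 and C9 each bear a hydrogen and one methylene group of the link. C5 carries two hydrogens and no carbon substituent, and C1 and C4 each carry one hydrogen. The link between C8 and C9 is three atoms long, methylene, oxygen, methylene, and it stays intact through the step. The oxygen is bonded to neither C8 nor C9; one methylene group stands between it and each of them. In the product, C7, C5, C1, C4, C9 and C8 make up a six-membered carbocycle whose one double bond is C1-C4. The new bond C9-C8 is shared with a five-membered ring made of C8, C9, the two methylene groups and the oxygen. The methyl group remains on C7, which stands next to C5 and C8 in the six-membered ring. C7, C8 and C9 are drawn as three stereocentres, each with one hydrogen. A path was traced from the saddle point down to both ends, the open chain on one side and the closed product on the other. Counted from the minimum at the reactant end of the path, the energies are electronic, at B3LYP-D3(BJ)/def2-SVP in the gas phase; how far a bond has come is measured by the share made of its change in Wiberg bond order from end to end of the path. 20.4 kcal/mol up to the saddle point, -36.5 kcal/mol from end to end of the path. At the saddle point C5-C7 measures 2.35 Å (bond order 0.33) and C9-C8 measures 2.17 Å (bond order 0.35). The 166 steps of its class, computed alike, have a median of 35% for how far the two forming bonds have come at the saddle point, and eight of ten lie between 33% and 38%; here it is 34% on the mean: this step lies at the lower edge of that span, within a point of its end. Up to a reaction energy of -36.3 kcal/mol, their median, these steps make up the more downhill half, with saddle points at a median of 34%; the other half at 37%: in this class the bonds have come less far at the saddle points of the more downhill steps; this step is of the more downhill half. Taken class by class, 87 classes computed alike: the classes' saddle points lie at a median of 27% in the third with the most downhill median reaction energies (-107.9 kcal/mol to -31.5 kcal/mol), 39% in the middle third, 51% in the third at the uphill end (-9.5 kcal/mol to +39.7 kcal/mol); this step's class, at -36.3 kcal/mol, belongs to the first third; for related steps textbooks know this direction, the more downhill the earlier the saddle point, as the Hammond postulate. In this step's class the bonds have come within 3 points of the class's median in eight of ten or more of the steps: so much to allow for on a next step of the class; less far the more downhill that next step is.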